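`CO[C:5](=[CH2:7])[O:3][CH2:9][C:1]#[C:8]c1cccc(C#N)c1>>CO[C:5]([CH2:7][C:8](c1cccc(C#N)c1)=[C:1]=[CH2:9])=[O:3]`

`CO[C:5](=[CH2:7])[O:3][CH2:9][C:1]#[C:8]c1cccc(F)c1>>CO[C:5]([CH2:7][C:8](c1cccc(F)c1)=[C:1]=[CH2:9])=[O:3]`

Each of the two reactions drawn here, read from left to right, is a propargyl Claisen-type [3,3]-sigmatropic rearrangement to an allene.

What stays the same in both reactions is the whole reacting framework. Each reactant is a ketene acetal: C5 carries a methoxy group and O3, and it is doubly bonded to the methylene carbon C7. O3 is also bonded to the propargylic methylene carbon C9, which is joined to the alkyne carbon C1. The triple bond C1-C8 ends in an aryl group on C8. In one step, the new bond C7-C8 forms and the bond O3-C9 breaks. C5-O3 rises to a double bond and C7-C5 drops to a single bond, while C9-C1 rises to a double bond and the triple bond C1-C8 becomes a double bond. At the transition state the reacting atoms form a ring of six atoms: C5, O3, C9, C1, C8 and C7.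

The one change lies in the aryl group on C8, an atom that gains a bond. In the 3-cyanophenyl member a cyano group stands on the ring, meta to the carbon bonded to C8. In the 3-fluorophenyl member a fluorine atom stands at that same ring position. Neither of the two stands on a reacting atom. Each product is an allene whose three carbons are C9, C1 and C8, with a methylene end at C9. C8 carries the aryl ring and the methylene carbon C7, which is bonded to C5, now the carbonyl carbon of a methyl ester with O3 as its carbonyl oxygen.

The barriers are given in electronic energy, all of them at B3LYP-D3(BJ)/def2-SVP; both media use one set of geometries, optimised in the gas phase; two barriers that lie 1.0 kcal/mol or less apart count as too close to call; the zero of both barriers is the reactant at its lowest located minimum. In the gas phase the calculation gives 20.6 kcal/mol for the 3-cyanophenyl member and 22.5 kcal/mol for the 3-fluorophenyl member, a gap of 1.9 kcal/mol with the 3-cyanophenyl member as the lower. For the 3-cyanophenyl member the barrier in a conductor-like polarizable continuum model of toluene is 20.7 kcal/mol, for the 3-fluorophenyl member it is 22.6 kcal/mol; the 3-cyanophenyl member's is the lower by 1.9 kcal/mol. With the change of medium the 3-cyanophenyl member's barrier moves by +0.1 kcal/mol and the 3-fluorophenyl member's by +0.1 kcal/mol: taken as the 3-fluorophenyl member's barrier less the 3-cyanophenyl member's, the gap is +1.9 kcal/mol before the change and after, the same to the tenth. Over 100 counted pairs, made of 73 reactions of this class, a single barrier moves by a median of 0.2 kcal/mol, the gap of a pair by a median of 0.2 kcal/mol, signs left aside; eight of ten gaps stay within 0.4 kcal/mol; 77 of the pairs have a gap that is called in the gas phase: in the conductor-like model of toluene the order is kept in 77 of these, turned round in none and too close to call in none; the class's count takes in this pair too. Turning to a further pair of the class, take the gap in the gas phase as the estimate of the gap in the conductor-like model of toluene, usually to within 0.4 kcal/mol; a barrier's own median move, 0.2 kcal/mol, does not exceed a gap's 0.2 kcal/mol; how true the continuum model is lies outside these numbers. For this pair the gap's move is 0.0 kcal/mol: within the 0.4 kcal/mol that covers eight cases of ten; the pair's order holds: the 3-cyanophenyl member has the lower barrier in the gas phase and in the conductor-like model of toluene.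

How often such an estimate holds was counted on some computed cases of the class; for further cases it may hold less often.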